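At the reactant end of the path, before any bond has started to change, two separate molecules are present, and the reaction as drawn is `C/[N+:7]([CH2-:1])=[CH:6]\C#N.COC[CH:3]=[CH2:8]>>COC[C@@H:3]1[CH2:1][N:7](C)[C@H:6](C#N)[CH2:8]1`. As drawn, from left to right, this step is a 1,3-dipolar cycloaddition of an azomethine ylide to an alkene.

The azomethine ylide offers a chain of three reacting atoms: C1, N7 and C6. C1 is a methylene end with two hydrogens and a formal negative charge. N7, in the middle of the chain, carries a formal positive charge and a methyl group; as drawn, it has a single bond to C1 and a double bond to C6. C6 bears one hydrogen and the cyano group, and the carbon-nitrogen double bond is drawn with a defined geometry. The alkene has its double bond between C3 and C8. C8 is a methylene end with two hydrogens and no other group. C3 bears one hydrogen and a methoxymethyl group, in which a methylene stands next to C3, then an ether oxygen, then a methyl group.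

Two bonds form between the molecules. C6-C8 forms between the cyano-bearing carbon of the ylide and the methylene end of the alkene. C1-C3 forms between the methylene end of the ylide and the alkene carbon that bears the methoxymethyl group. Each new bond therefore joins a methylene end to a substituted carbon. C8-C3 drops to a single bond in the same step. No hydrogen moves, and the cyano and methoxymethyl groups keep all their own bonds.

The product carries no formal charge on any atom. It holds a saturated five-membered ring of four carbons and one nitrogen. Round this ring the atoms run C3, C1, N7, C6, C8 and back to C3. N7 now has three single bonds: to C1, to C6 and to its methyl group. The two ring carbons that bear groups, C3 and C6, are both bonded to C8, which stands between them. Both are stereocentres, each drawn with a defined configuration. Between the two ends, the path passes a transition state of endo shape.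

Energies are electronic, at B3LYP-D3(BJ)/def2-SVP in the gas phase, counted from the complex of the two partners; how far a bond has come means the share made of its change in Wiberg bond order between the path's two ends. This step's barrier is 5.1 kcal/mol and its reaction energy -46.0 kcal/mol. The saddle point has C6-C8 at 2.46 Å (bond order 0.26) and C1-C3 at 2.32 Å (bond order 0.30). At the saddle point the two forming bonds have come 28% of their way on the mean; its class, 258 steps computed alike, has a median of 27%, with eight of ten from 20% to 30%: this step lies inside that span. These steps split at their median reaction energy, -43.0 kcal/mol: the more downhill half has its saddle points at a median of 26%, the other half at 27%: within a point of each other: in this class the two halves do not part; this step is of the more downhill half. Over 87 classes computed alike the classes' saddle points lie at a median of 27% in the most downhill third of the classes, by their median reaction energies (-107.9 kcal/mol to -31.5 kcal/mol), of 39% in the middle third and of 51% in the third at the uphill end (-9.5 kcal/mol to +39.7 kcal/mol); this step's class, at -43.0 kcal/mol, stands in the first third; for related steps textbooks know this direction, the more downhill the earlier the saddle point, as the Hammond postulate. A next step of this step's class has 7 points to allow for around the class's median: eight of ten or more of its steps keep within that. For steps of this kind the more reliable ωB97M-V/def2-TZVP puts the reaction energy about 9 kcal/mol lower than B3LYP-D3(BJ)/def2-SVP does, which would make it about -55 kcal/mol for this step. At ωB97M-V/def2-TZVP the median reaction energy for this step's class would be about -52 kcal/mol in place of -43.0 kcal/mol.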